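The question is this: in the step `C[C@@H:9]1[C:2](c2cccc(C(F)(F)F)c2)=[CH:4][CH2:7][S:8]1(=O)=O>>C/[CH:9]=[C:2](\c1cccc(C(F)(F)F)c1)[CH:4]=[CH2:7].O=[S:8]=O`, what bonds change, where does the transition state lie, how high is the barrier, and what is the energy of the reaction? The answer begins with the ring on the left of the arrow. It is a five-membered ring with one sulfur atom and four carbon atoms. S8 bears two oxygen atoms and is bonded to C9 and C7. C9 carries a methyl group and one hydrogen and is a stereocentre as drawn. C7 is a methylene group with nothing else on it. C2, next to C9, carries a phenyl ring with a trifluoromethyl group in the meta position. C4 carries one hydrogen, and the ring's double bond joins it to C2.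

On the right of the arrow stand the diene `[CH2:7]=[CH:4]/[C:2](=[CH:9]/C)c1cccc(C(F)(F)F)c1` and sulfur dioxide `O=[S:8]=O`. The four carbons now make an open chain in the sequence C9, C2, C4, C7, with the methyl group still on C9 and the aryl ring still on C2. Comparing the two sides, C9-S8 and C7-S8 break, so S8 leaves with its two oxygen atoms. C9-C2 rises to a double bond, C4-C7 rises to a double bond, and C2-C4 drops to a single bond.

The step drawn here, read from left to right, is a cheletropic loss of sulfur dioxide from a 3-sulfolene to a diene.

What remains open is for the calculation to settle. Where on the path does the transition state lie? Where does each carbon-sulfur bond reach the midpoint of its change? How many stages does the path have? How high is the barrier?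

For the numbers that come now, energies are given in electronic energy at B3LYP-D3(BJ)/def2-SVP in the gas phase, unless something else is named, and a barrier is counted from the minimum at the reactant end of the path. The two bonds to S8 are the ones to watch along the path, and the bond orders are of Wiberg's kind, in the IAO basis and the charges are IAO charges.

On the climb, the place to look at is S8 with its neighbours C9 and C7. 26% into the stretch of the path in which the bonds change, the electronic energy at B3LYP-D3(BJ)/def2-SVP in the gas phase stands at 12.6 kcal/mol above the minimum at the reactant end of the path; C9-S8 is 1.98 Å long (bond order 0.62), C7-S8 is 2.04 Å long (0.60).

The top of the path comes next, the point at which the barrier is read. The transition state lies at 50% of the stretch of the path in which the bonds change, and judged by how far the bond changes have come, the transition state is central. That saddle point carries a barrier of 19.5 kcal/mol in electronic energy above the minimum at the reactant end of the path at B3LYP-D3(BJ)/def2-SVP in the gas phase; beside it stands a barrier of 32.5 kcal/mol in electronic energy above the minimum at the reactant end of the path at ωB97M-V/def2-TZVP//B3LYP-D3(BJ)/def2-SVP in the gas phase.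

Now the midpoints of the two bond changes. C9-S8 reaches half of its change at 51% of the stretch of the path in which the bonds change, and C7-S8 reaches half of its change at 45% of that stretch.

The shape of the whole profile comes next. The path has a single stage.

On the other side of the saddle point, S8 and its two carbon neighbours are again the place to look at. 98% into the stretch of the path in which the bonds change, the electronic energy at B3LYP-D3(BJ)/def2-SVP in the gas phase stands at 8.3 kcal/mol above the minimum at the reactant end of the path; C9-S8 is 2.68 Å long (bond order 0.09), C7-S8 is 2.96 Å long (0.04). At 98% of that stretch the path is not yet at its end: the energy there lies 6.6 kcal/mol above the minimum at the product end of the path. The step has a reaction energy of 1.7 kcal/mol in electronic energy between the minima at the two ends of the path at B3LYP-D3(BJ)/def2-SVP in the gas phase. This step's reaction energy is better taken from ωB97M-V/def2-TZVP, which on the same geometries gives +14.6 kcal/mol.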